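`[H]/N=[CH:7]/[CH:8](C(=C)C)[C-:5]=[NH2+:3]`

The bond to make is C5-C7 and the bond to break is C8-C7, in this reaction: `[H]/N=[CH:7]/[CH:8](C(=C)C)[C-:5]=[NH2+:3]>>[H]/N=[CH:7]/[C:5]([NH2:3])=[CH:8]/C(=C)C`. A class here gathers steps in which the same bonds change; in this step a carbon-carbon bond forms, a carbon-carbon bond breaks, a carbon-carbon single bond becomes a double bond and a carbon-nitrogen double bond becomes a single bond; its fellow members are steps that start from one molecule, from a public data set, recomputed here. For the class it counts which bonds change and which of them share an atom, nothing else in the molecule; no member has more than 9 non-hydrogen atoms.

The reactant is a neutral open chain of three labelled carbons, with C8 in the middle. C8 is a saturated carbon that bears one hydrogen and an isopropenyl group, besides C7 and C5. C7 is the carbon of an imine: it bears one hydrogen and a double bond to a nitrogen with a hydrogen of its own. C5 bears no hydrogen; it has a formal negative charge and a double bond to N3, and N3 has two hydrogens and a formal positive charge. The imine unit changes its point of attachment from C8 to the neighbouring C5. C5-N3 drops to a single bond, and C5-C8 rises to a double bond. At the saddle point C5, C7 and C8 form a three-membered ring, with N3 outside it. The product carries neither formal charge: C5 now bears C7, an amino group built on N3 and the double bond to C8, and C8 now bears only its hydrogen and the isopropenyl group besides that double bond.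

Both barriers count from the minimum at the reactant end of the path, at B3LYP-D3(BJ)/def2-SVP in the gas phase, with geometries and harmonic frequencies of that level; in this class one molecule passes through the saddle point. At absolute zero the vibrations still hold energy, the zero-point energy; its change up to the saddle point corrects the electronic barrier. This step's barrier goes from 28.1 kcal/mol in electronic energy to 26.8 kcal/mol with zero-point energy: by -1.3 kcal/mol. The class is counted over 114 steps: their median correction is -1.7 kcal/mol, and four in five of them fall between -2.2 kcal/mol and -1.3 kcal/mol; the step told here lies at the upper end of that range. On a further step of the class take 1.7 kcal/mol off the electronic barrier and keep a margin of 0.5 kcal/mol: that held in at least four of five counted steps. 28.1 kcal/mol less 1.7 kcal/mol leaves 26.4 kcal/mol; computed: 26.8 kcal/mol; the gap, 0.4 kcal/mol, lies inside the margin.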